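`C[C:2](C)=[C:3]=O.C[C:4]1=[CH:1]C1`

Two methyl groups sit on C2 of the ketene, next to the carbonyl carbon C3, and on the other partner a methyl group sits on C4, while C1 bears one hydrogen, in this reaction: `C[C:2](C)=[C:3]=O.C[C:4]1=[CH:1]C1>>C[C:2]1(C)[C:3](=O)[C@@H:1]2C[C@:4]12C`. The step drawn here, read from left to right, is a [2+2] cycloaddition of a ketene with an alkene to a cyclobutanone. The ketene is a chain of three atoms, C2, C3 and the oxygen, joined by two consecutive double bonds. C3 bears nothing beyond C2 and the oxygen, and C2 carries no hydrogen. The alkene is a three-membered ring of C1, C4 and a methylene carbon, and its double bond, C1-C4, lies inside that ring. The methylene carbon is bonded to both C1 and C4, and none of its bonds stands among those that change. C4 carries no ring hydrogen, so the two ends of the double bond are unlike: one bears a methyl group, the other a hydrogen. Two bonds form in this step. C2-C4 joins the ketene carbon with the two methyl groups to the alkene carbon with the one methyl group. C3-C1 joins the carbonyl carbon to the alkene carbon with the hydrogen. C2-C3 drops to a single bond, and C1-C4 drops to a single bond. The carbon-oxygen double bond stands on both sides of the reaction. The product has a new four-membered ring of C2, C3, C1 and C4, which shares the C1-C4 bond with the three-membered ring. In this product C2 bears its two methyl groups and no multiple bond, C3 is a ketone carbon, and C1 and C4 are stereocentres at the ring fusion. On geometries from B3LYP-D3(BJ)/def2-SVP throughout: electronic energies in the gas phase, with barriers from the separated molecules. From B3LYP/def2-SVP to B3LYP-D3(BJ)/def2-SVP this step's barrier goes from 18.5 kcal/mol to 11.8 kcal/mol: by -6.7 kcal/mol. Over 87 steps of the class, computed alike, that change has a median of -6.1 kcal/mol; its middle eight tenths run from -7.0 kcal/mol to -5.3 kcal/mol: this step lies inside that span. What to allow for on a next step of this class computed alike: 0.9 kcal/mol around the barrier at B3LYP/def2-SVP with the class's median added, as in eight of ten or more of these steps. For this step too the sum came within the allowance: 12.4 kcal/mol, 0.6 kcal/mol from its barrier at B3LYP-D3(BJ)/def2-SVP; taken as it is, the barrier at B3LYP/def2-SVP misses that at B3LYP-D3(BJ)/def2-SVP by 6.7 kcal/mol; this step is itself among the 87 steps counted.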